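`[CH:4]#[N+:6][O-:2].c1coc([C:5]#[N:8])n1>>c1coc(-[c:5]2[o:2][n:6][cH:4][n:8]2)n1`

`Br[C:4]#[N+:6][O-:2].c1coc([C:5]#[N:8])n1>>Br[c:4]1[n:6][o:2][c:5](-c2ncco2)[n:8]1`

Read from left to right, both reactions drawn here are of one class: each is a 1,3-dipolar cycloaddition of a nitrile oxide to a cyano group.

Single change between the two drawings: the hydrogen member has a hydrogen on C4 of the nitrile oxide, and the bromo member has a bromine there. Everything else is identical. Note where that group sits: directly on a reacting atom. C4 is one end of the dipole and takes a new bond in the ring closure. The dipole is a three-atom chain, C4, N6, O2, with a triple bond C4-N6, a formal plus on N6 and a formal minus on O2. For the hydrogen member it is the parent nitrile oxide; for the bromo member, bromonitrile oxide. The partner in both is an oxazole with a cyano group on the ring carbon between the ring oxygen and the ring nitrogen; C5 is the cyano carbon and N8 the cyano nitrogen. Two bonds form: C4-N8 and O2-C5. Nothing is drawn as breaking. C4-N6 and N8-C5 are triple in the reactants and double in the product ring. Each product has a new five-membered ring of C5, O2, N6, C4 and N8, an oxadiazole, attached through C5 to the untouched oxazole. The hydrogen member's product carries hydrogen on C4, the bromo member's bromine.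

A gap is called only where it is larger than 1.0 kcal/mol; a barrier means, for both members, the height above the separated molecules; one set of geometries, from the gas phase, serves both media; electronic energy and the level B3LYP-D3(BJ)/def2-SVP hold for every barrier here.

The barriers in the gas phase are 12.6 kcal/mol for the hydrogen member and 9.4 kcal/mol for the bromo member; the gap is 3.2 kcal/mol, and the lower barrier is the bromo member's.

In a conductor-like polarizable continuum model of acetonitrile the calculation gives 15.3 kcal/mol for the hydrogen member and 12.1 kcal/mol for the bromo member; between the two lies a gap of 3.2 kcal/mol, the bromo member being the lower.

From the gas phase to the conductor-like model of acetonitrile the hydrogen member's barrier moves by +2.7 kcal/mol and the bromo member's by +2.7 kcal/mol: taken as the bromo member's barrier less the hydrogen member's, the gap is -3.2 kcal/mol before the change and after, no move to the tenth.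

Taking the counted pairs of the class together, 60 pairs of 45 reactions, the same change of medium moves a barrier by 4.0 kcal/mol in the median and a pair's gap by 0.2 kcal/mol, sizes without sign; eight of ten gaps move by 0.7 kcal/mol or less; where the gap is called in the gas phase, in 44 pairs, the order holds in the conductor-like model of acetonitrile in 38, turns in none and is too close to call in 6; this pair is one of those counted.

If a further pair of this class is in question, the gap in the conductor-like model of acetonitrile is usually found within 0.7 kcal/mol of the gap in the gas phase; a barrier by itself moves by 4.0 kcal/mol in the median, at least twice as far as a gap (0.2 kcal/mol); what is counted is how the change of medium carries through a pair, not the error of the continuum model.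

The gap of this pair moves by 0.0 kcal/mol, which lies within the 0.7 kcal/mol of eight in ten; the order of the two holds, with the bromo member the lower in the gas phase as in the conductor-like model of acetonitrile.

How often such an estimate holds was counted on some computed cases of the class; for further cases it may hold less often.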